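`Cl[C:5]1=[CH:4][CH:2]=[CH:1]C1.O=C/[CH:7]=[CH:6]/C(F)(F)F`

One group changes between these two reactions: the substituent on C6 of the partner is trifluoromethyl in `O=C/[CH:7]=[CH:6]/C(F)(F)F` and chloro in `O=C/[CH:7]=[CH:6]/Cl`. Everything else stays as it was. C7 carries the aldehyde group in both partners, and the diene in both reactions is `Cl[C:5]1=[CH:4][CH:2]=[CH:1]C1`, a five-membered ring with chlorine on C5.

Where does the changed group sit relative to the reacting atoms? C5-C6 forms and C1-C7 forms in the same step, and a six-membered ring closes. C4-C2 rises to a double bond, while C5-C4, C2-C1 and C6-C7 each drop to a single bond. C6 gains a bond, and the changed group stands directly on that atom.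

This leaves three open questions. What does the change do to the barrier? How far have the new bonds come at the transition state? Where does each reaction end?

The barrier comes first. What follows is electronic energy at ωB97M-V/def2-TZVP on geometries from B3LYP-D3(BJ)/def2-SVP in the gas phase wherever nothing else is named, with each barrier counted from the separated molecules. In the calculation, from the trifluoromethyl member to the chloro member the barrier in electronic energy above the separated molecules at ωB97M-V/def2-TZVP//B3LYP-D3(BJ)/def2-SVP in the gas phase goes up by 3.9 kcal/mol, from 11.0 kcal/mol to 14.9 kcal/mol.

Now the transition states. The trifluoromethyl member has an exo transition state with a ring of six reacting atoms and the aldehyde group s-cis to the C6-C7 double bond. The chloro member has an exo transition state with a ring of six reacting atoms and the aldehyde group s-cis to that bond as well.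

The group stands on C6. The bond to ask about next is C5-C6, and then C1-C7: how far has each come, and how evenly do the two change? By bond order is meant the Wiberg bond order in the IAO basis, at B3LYP-D3(BJ)/def2-SVP. At the saddle point, the two members are about the same in the mean share of their change in bond order that the two forming bonds have made, the share of its change in bond order that C5-C6 has made, the share of its change in bond order that C1-C7 has made and the synchronicity, all at the transition state.

Where on the path does the saddle point lie? For this pair, the transition state is early in both members.

Where does each step end? The products are `O=C[C@H:7]1[C@H:6](C(F)(F)F)[C@:5]2(Cl)[CH:4]=[CH:2][C@H:1]1C2` and `O=C[C@H:7]1[C@@H:1]2[CH:2]=[CH:4][C@@:5](Cl)(C2)[C@@H:6]1Cl`, each with C4-C2 as its ring double bond. Between the two, the reaction energy in electronic energy between the separate, relaxed molecules of the two sides at ωB97M-V/def2-TZVP//B3LYP-D3(BJ)/def2-SVP in the gas phase for the chloro member, -30.8 kcal/mol, is higher than that for the trifluoromethyl member, -33.0 kcal/mol.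

One look remains, at the method that supplied the geometries. There, the barrier in electronic energy above the separated molecules at B3LYP-D3(BJ)/def2-SVP in the gas phase for the trifluoromethyl member, 3.9 kcal/mol, is lower than that for the chloro member, 8.4 kcal/mol.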